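A: Start with the drawing, `[H]/N=[C:8](\N)[CH2:1][C:2](=[O:7])[NH2:6]`. The methylene C1 sits between two carbons. On one side is C8, which carries an imine nitrogen and an amino group. On the other side is the carbonyl carbon C2, which carries O7 and the amino nitrogen N6.

B: And the products?

A: `[O:7]=[C:2]=[CH2:1]` and `N=[C:8](N)[NH2:6]`. The bond C8-N6 forms. The bond C1-C8 breaks, and the bond C2-N6 breaks. The bond C1-C2 rises to a double bond. The reacting atoms C1, C2, N6 and C8 close a ring of four atoms at the transition state.

B: So C8 and its two nitrogens move from carbon to nitrogen, and the remainder leaves as the cumulated fragment. What would one expect from the drawing alone?

A: A forecaster who saw only the structures reasoned that the lone pair on N6 would attack C8. It reasoned that C8 could then no longer keep C1, so that C1-C8 would loosen ahead of C2-N6. Negative character was expected to gather on C1 next to the carbonyl group. Only then should C2-N6 give way, in the forecaster's view.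

B: Which implies a shape for the path.

A: The forecaster pictured two stages around one transition state. It also reasoned that the four-membered arrangement and the firm amide bond should make the step costly. The forecaster judged the products to be less stable than the reactant, and it expected a late transition state on that ground. Its barrier was expected to come from these same considerations.

B: Then conventions, before we walk the path.

A: For the energies, the level is B3LYP-D3(BJ)/def2-SVP in the gas phase and the energies are given in electronic energy, unless something else is named; a barrier is counted from the minimum at the reactant end of the path. For the bonds, by bond order is meant the Wiberg bond order in the IAO basis.

B: Take a point on the reactant side of the stretch and look at all three ring bonds there.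

A: The calculation gives this much: at 24% of the stretch of the path in which the bonds change the electronic energy at B3LYP-D3(BJ)/def2-SVP in the gas phase is 80.9 kcal/mol above the minimum at the reactant end of the path, with C8-N6 at 1.99 Å (bond order 0.27), C1-C8 at 1.98 Å (0.58), C2-N6 at 1.46 Å (0.95).

B: Where is the top?

A: The calculation places it precisely: the transition state lies at 33% of the stretch of the path in which the bonds change. On the position: the blind forecast that the transition state would be late does not hold: judged by how far the bond changes have come, the transition state is central.

B: And how high is the top?

A: The path's own level gives a barrier of 86.1 kcal/mol in electronic energy above the minimum at the reactant end of the path at B3LYP-D3(BJ)/def2-SVP in the gas phase. On the same geometries the second level gives a barrier of 87.4 kcal/mol in electronic energy above the minimum at the reactant end of the path at ωB97M-V/def2-TZVP//B3LYP-D3(BJ)/def2-SVP in the gas phase.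

B: Against the number put down blind?

A: On the height: the blind forecast of 48.0 kcal/mol for the barrier in electronic energy above the minimum at the reactant end of the path at B3LYP-D3(BJ)/def2-SVP in the gas phase came out 38.1 kcal/mol too low.

B: Now the two breaking bonds. How do they compare at the top?

A: By the calculation, C1-C8 is further along than C2-N6 at the transition state. Their midpoints are located too: C1-C8 is half changed at 28% of the stretch of the path in which the bonds change, and C2-N6 is half changed at 55% of that stretch.

B: The verdict on that?

A: On the sequence: the blind forecast that C1-C8 would change before C2-N6 along the path holds: along the path C1-C8 changes before C2-N6.

B: Does that spread divide the path into parts?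

A: On the shape: the forecast that the path would run in two stages does not hold: the path has a single stage.

B: Finish at the product end. What remains between N6 and C2, and how does N6 sit on C8?

A: Near the end of the stretch the calculation finds the fragments as follows: at 99% of the stretch of the path in which the bonds change the electronic energy at B3LYP-D3(BJ)/def2-SVP in the gas phase is 41.7 kcal/mol above the minimum at the reactant end of the path, with C8-N6 at 1.40 Å (bond order 1.07), C1-C8 at 3.01 Å (0.00), C2-N6 at 2.26 Å (0.15).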